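I start with the two molecules as drawn. The diene `C1CC12[CH:7]=[CH:1][CH:5]=[CH:9]2` is a five-membered ring. Its saturated carbon is shared with a cyclopropane, and that spiro carbon is bonded to both C7 and C9. The double bonds are C7-C1 and C5-C9, joined through C1-C5. The alkene `CS(=O)(=O)/[CH:6]=[CH:2]/C` carries a methylsulfonyl group on C6 and a methyl group on C2, on opposite sides of the double bond.

Now the product, `CS(=O)(=O)[C@@H:6]1[C@@H:9]2C3(CC3)[C@@H:7]([CH:1]=[CH:5]2)[C@H:2]1C`. C7-C2 forms. C9-C6 forms. C7-C1 drops to a single bond, and C5-C9 drops to a single bond. C2-C6 drops to a single bond as well. C1-C5 rises to a double bond. The spiro carbon ends up as the bridge of a bicyclic skeleton, still holding its cyclopropane. At the transition state the reacting atoms form a ring of six, and the arrangement is exo.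

That fixes what happens. What is still open is the height. How high is the barrier? And is there only one number for it, when the saddle point stays the same and the method changes?

I need a convention before I quote anything: what follows is electronic energy at ωB97M-V/def2-TZVP on geometries from B3LYP-D3(BJ)/def2-SVP in the gas phase wherever nothing else is named, with each barrier counted from the separated molecules.

With that settled, the calculation finds a 16.8 kcal/mol barrier in electronic energy above the separated molecules at ωB97M-V/def2-TZVP//B3LYP-D3(BJ)/def2-SVP in the gas phase.

What do the other methods make of the same structures? Side by side: on the geometries optimised at B3LYP-D3(BJ)/def2-SVP, the saddle point's and those of the minima on both sides, the barrier in electronic energy above the separated molecules in the gas phase comes to 7.8 kcal/mol at B3LYP-D3(BJ)/def2-SVP, 5.7 kcal/mol at PBE0-D3(BJ)/def2-SVP, 20.1 kcal/mol at ωB97X-D/def2-TZVP and 16.8 kcal/mol at ωB97M-V/def2-TZVP.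

I take the shifts against the geometry's own method one at a time. For one functional, in electronic energy in the gas phase, the change from B3LYP-D3(BJ)/def2-SVP to PBE0-D3(BJ)/def2-SVP//B3LYP-D3(BJ)/def2-SVP lowers the barrier, counted from the separated molecules, by 2.1 kcal/mol. For another, in electronic energy in the gas phase, the change from B3LYP-D3(BJ)/def2-SVP to ωB97X-D/def2-TZVP//B3LYP-D3(BJ)/def2-SVP raises the barrier, counted from the separated molecules, by 12.3 kcal/mol.

The surroundings remain. With toluene, going from the gas phase to a conductor-like polarizable continuum model of toluene at B3LYP-D3(BJ)/def2-SVP, in electronic energy, raises the barrier, counted from the separated molecules, by 2.0 kcal/mol. With acetonitrile, going from the gas phase to a conductor-like polarizable continuum model of acetonitrile at B3LYP-D3(BJ)/def2-SVP, in electronic energy, raises the barrier, counted from the separated molecules, by 3.5 kcal/mol.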